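On seeing the structures, the forecaster pictured one cyclic motion through a ring of six atoms. The step as drawn is `CS[C:9](=[S:8])[O:6][C@@:7](C)(Cc1ccco1)[CH3:5]>>CS[C:9]([SH:8])=[O:6].C[C:7](Cc1ccco1)=[CH2:5]`. The step drawn here, read from left to right, is a Chugaev elimination.

What exactly is on the page? C7 carries O6 and three carbon groups: the methyl group that holds C5 and H5, a second methyl group, and a methylene that leads to a furan ring. O6 is joined to C9, and C9 holds S8 as a thione sulfur beside a methylthio group. Reading across the arrow, H5-S8 forms, while H5-C5 and C7-O6 break. C5-C7 rises to a double bond, O6-C9 rises to a double bond, and C9-S8 drops to a single bond. The furan ring stands outside these changes.

That much needs no computer; everything beyond it is inference from the drawing. The forecaster reasoned that S8 would reach over and take H5 from C5 in that one motion. It judged C7 a tertiary carbon that could take on a good deal of positive character. It expected this centre to trim the barrier. It thought that a hydrogen taken from a methyl group would get no special help. At the transition state the carbon-oxygen bond should be well stretched. The sulfur-hydrogen bond should still be forming there, and it should be longer than its final value. With making and breaking both partly done, the transition state should sit in the middle of the path.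

A careful reader will want each of those claims tested on its own, beginning with the energy. What does a height mean here, and from where is it counted? That has to be settled before any value can be read: unless the sentence names something else, read every energy as enthalpy at ωB97M-V/def2-TZVP on geometries from B3LYP-D3(BJ)/def2-SVP in the gas phase and every barrier as measured from the minimum at the reactant end of the path.

How do the two ends of the path compare? The calculation yields a reaction energy of 3.1 kcal/mol in enthalpy between the minima at the two ends of the path at ωB97M-V/def2-TZVP//B3LYP-D3(BJ)/def2-SVP in the gas phase.

And how high is the climb between them? It comes out as a 29.4 kcal/mol barrier in enthalpy above the minimum at the reactant end of the path at ωB97M-V/def2-TZVP//B3LYP-D3(BJ)/def2-SVP in the gas phase. The blind forecast of 31.0 kcal/mol for the barrier in enthalpy above the minimum at the reactant end of the path at ωB97M-V/def2-TZVP//B3LYP-D3(BJ)/def2-SVP in the gas phase proved 1.6 kcal/mol too high, which counts as a hit.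

The energy is one number for the whole step, so the geometry has to be questioned bond by bond. Where does the carbon-oxygen bond stand? The path runs from C7-O6 at 1.47 Å at the reactant end of the path to C7-O6 at 2.20 Å at the transition state. The forecast of 2.08 Å for C7-O6 proved 0.12 Å too short, which counts as a hit.

What about the new bond to sulfur? The optimised structures have H5-S8 at 1.36 Å at the product end of the path and H5-S8 at 1.89 Å at the transition state. The forecast of 1.65 Å for H5-S8 proved 0.24 Å too short.

One distance is still open, the one that gives up the hydrogen. Here the computed geometries show H5-C5 at 1.10 Å at the reactant end of the path and H5-C5 at 1.21 Å at the transition state.

Distances from different kinds of bond are hard to set against one another, and the remaining question needs a common measure. Charges are IAO charges and bond orders are Wiberg bond orders in the IAO basis, at B3LYP-D3(BJ)/def2-SVP.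

What does that measure say about the three bonds that form or break? The saddle point carries C7-O6 with a bond order of 0.22 at the transition state, H5-C5 with a bond order of 0.64 and H5-S8 with a bond order of 0.26. The three bonds of the shifting framework are also in motion there, with C5-C7 with a bond order of 1.28, O6-C9 with a bond order of 1.54 and C9-S8 with a bond order of 1.30.

Bare orders still leave a sceptic asking how much of each journey is done. C7-O6 has made 74% of its change in bond order. H5-C5 has made 33% of its change in bond order. H5-S8 has made 27% of its change in bond order.

How does the path itself unfold? The path runs in one stage. Along the path C7-O6 changes before H5-C5, and along the path H5-C5 and H5-S8 change together.

Where, then, does the saddle point lie along the way? The three forming and breaking bonds have made 45% of their change in bond order on average at the transition state. The blind forecast that the transition state would be central holds: the transition state is central.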